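What can the structures say before any energy is asked for? Look at what is drawn: `Fc1cccc([N:1]=[N+:4]=[N-:6])c1.CN(C)[CH:2]=[CH2:9]>>CN(C)[C@@H:2]1[N:6]=[N:4][N:1](c2cccc(F)c2)[CH2:9]1`. N1 carries the fluorophenyl ring, with the fluorine meta to it. N6 is the open end of the azide and N4 stands between them. C2 carries the dimethylamino group, while C9 is a bare methylene end. The new bonds are N1-C9 and N6-C2, and the product holds a ring of five atoms: N1, N4, N6, C2 and C9. C9-C2 drops to a single bond, and so does N1-N4.

The step drawn here, read from left to right, is a 1,3-dipolar cycloaddition of an azide to an alkene.

What should the barrier be from the structures alone? The forecaster reasoned that the dimethylamino group would make C9 strongly nucleophilic. It reasoned, mistakenly, that the fluorophenyl ring would sharpen N1 as the electrophilic site; in an azide that site is the terminal nitrogen, here N6. The forecaster expected this supposed match to lower the barrier beneath that of an unactivated alkene. It thought that lost conjugation of the amine would still have to be paid for on the way up. For the reaction energy, the forecaster reasoned that the stored energy of the azide would be released as two sigma bonds replace pi bonds. It expected the lost conjugation of the amine and the aryl ring to work against that release.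

What has to be fixed before any number can be trusted? Unless something else is named, an energy here is an electronic energy at ωB97M-V/def2-TZVP on geometries from B3LYP-D3(BJ)/def2-SVP in the gas phase and a barrier is counted from the separated molecules. The calculation finds a saddle point with a barrier of 22.6 kcal/mol at ωB97M-V/def2-TZVP//B3LYP-D3(BJ)/def2-SVP in the gas phase, in electronic energy, above the separated molecules. The blind forecast of 14.0 kcal/mol for the barrier in electronic energy above the separated molecules at ωB97M-V/def2-TZVP//B3LYP-D3(BJ)/def2-SVP in the gas phase came out 8.6 kcal/mol too low.

Which other zero is on offer? The path has a second one at its reactant end, and from there the count brings a barrier of 27.0 kcal/mol at ωB97M-V/def2-TZVP//B3LYP-D3(BJ)/def2-SVP in the gas phase, in electronic energy, above the complex of the two partners. How far apart do the two zeros lie? Counted from the complex of the two partners the barrier in electronic energy at B3LYP-D3(BJ)/def2-SVP in the gas phase is 6.8 kcal/mol higher than counted from the separated molecules. The depth of the complex is no sharp number here: in a double-zeta basis close partners borrow each other's basis functions, and that lowers both the complex and the transition state by a few kcal/mol against the separated molecules.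

What happens if the structures stay put and the method changes? One set of structures, the saddle point and the minima on both sides as optimised at B3LYP-D3(BJ)/def2-SVP, gives a barrier in electronic energy above the separated molecules in the gas phase of 15.7 kcal/mol at B3LYP-D3(BJ)/def2-SVP, 21.2 kcal/mol at M06-2X/6-311+G(d,p), 25.1 kcal/mol at M06-2X/def2-TZVP, 19.0 kcal/mol at PBE0-D3(BJ)/def2-TZVP and 22.6 kcal/mol at ωB97M-V/def2-TZVP. Each entry can be set against the geometry's own level. First, from B3LYP-D3(BJ)/def2-SVP to M06-2X/6-311+G(d,p)//B3LYP-D3(BJ)/def2-SVP the barrier, counted from the separated molecules, rises by 5.5 kcal/mol; both barriers are in electronic energy in the gas phase. Next, from B3LYP-D3(BJ)/def2-SVP to M06-2X/def2-TZVP//B3LYP-D3(BJ)/def2-SVP the barrier, counted from the separated molecules, rises by 9.4 kcal/mol; both barriers are in electronic energy in the gas phase. The remaining hybrid functional completes the set: from B3LYP-D3(BJ)/def2-SVP to PBE0-D3(BJ)/def2-TZVP//B3LYP-D3(BJ)/def2-SVP the barrier, counted from the separated molecules, rises by 3.3 kcal/mol; both barriers are in electronic energy in the gas phase.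

Does a surrounding continuum move the count? Take one solvent under two models: the barrier, counted from the separated molecules, moves by 0.8 kcal/mol on the way from the gas phase into a conductor-like polarizable continuum model of acetonitrile, at B3LYP-D3(BJ)/def2-SVP, in electronic energy: the two values count as about the same, and the barrier, counted from the separated molecules, moves by 0.6 kcal/mol on the way from the gas phase into the SMD (solvation model based on density) continuum model of acetonitrile, at B3LYP-D3(BJ)/def2-SVP, in electronic energy: the two values count as about the same. A second solvent repeats the pair: the barrier, counted from the separated molecules, moves by 0.5 kcal/mol on the way from the gas phase into a conductor-like polarizable continuum model of toluene, at B3LYP-D3(BJ)/def2-SVP, in electronic energy: the two values count as about the same, and the barrier, counted from the separated molecules, moves by 0.8 kcal/mol on the way from the gas phase into the SMD (solvation model based on density) continuum model of toluene, at B3LYP-D3(BJ)/def2-SVP, in electronic energy: the two values count as about the same.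

Where does the step lead? The path closes with a reaction energy of -24.3 kcal/mol at ωB97M-V/def2-TZVP//B3LYP-D3(BJ)/def2-SVP in the gas phase, in electronic energy, between the minima at the two ends of the path. The same path carries a reaction energy of -18.0 kcal/mol at B3LYP-D3(BJ)/def2-SVP in the gas phase, in electronic energy, between the minima at the two ends of the path. The overall step has a reaction energy of -28.7 kcal/mol at ωB97M-V/def2-TZVP//B3LYP-D3(BJ)/def2-SVP in the gas phase, in electronic energy, between the separate, relaxed molecules of the two sides. The blind forecast of -31.0 kcal/mol for the reaction energy in electronic energy between the separate, relaxed molecules of the two sides at ωB97M-V/def2-TZVP//B3LYP-D3(BJ)/def2-SVP in the gas phase came out 2.3 kcal/mol too low.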